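`COc1cccc([C:6]2=[CH:1][CH:3]=[CH:9][CH2:5][S:2]2)c1>>COc1cccc([C:6](/[CH:1]=[CH:3]\[CH:9]=[CH2:5])=[S:2])c1`

`COC(=O)[C:6]1=[CH:1][CH:3]=[CH:9][CH2:5][S:2]1>>COC(=O)[C:6](/[CH:1]=[CH:3]\[CH:9]=[CH2:5])=[S:2]`

As drawn, from left to right, either reaction is a six-electron ring opening of a 2H-thiopyran, in which the bond from sulfur to the saturated ring carbon breaks, to an open-chain thiocarbonyl compound with a cis middle double bond.

Both reactants contain the same six-membered ring of five carbons and one sulfur. In that ring S2 is bonded to C6 and to C5, the saturated carbon with two hydrogens, and the path from C6 back to C5 runs through C1, C3 and C9. The ring has two double bonds, one between C6 and C1 and one between C3 and C9. One bond breaks in both reactions, S2-C5, and none forms, so the ring opens. S2-C6 rises to a double bond, as do C5-C9 and C3-C1, while C9-C3 and C1-C6 each drop to a single bond. The one changed group stands on C6. The 3-methoxyphenyl member has a benzene ring there, with a methoxy group meta to the point of attachment, and the methoxycarbonyl member has a methyl ester group, bonded through its carbonyl carbon. C6 is the ring neighbour of S2, one end of the breaking bond. Each product is a five-carbon chain, with a methylene group at C5 at one end and the thiocarbonyl carbon C6, still bearing the changed group, at the other.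

The zero of both barriers is the reactant at its lowest located minimum; every barrier below is computed at B3LYP-D3(BJ)/def2-SVP in the gas phase; no lower barrier is named where the two lie within 1.0 kcal/mol; one set of geometries, from B3LYP-D3(BJ)/def2-SVP, serves both kinds of energy, and the harmonic frequencies come from there too; a zero-point-corrected energy holds the electronic energy and the zero-point energy of the harmonic vibrations.

The 3-methoxyphenyl member comes to a barrier of 26.5 kcal/mol in electronic energy, the methoxycarbonyl member to one of 28.5 kcal/mol, a gap of 2.0 kcal/mol with the 3-methoxyphenyl member as the lower.

In the zero-point-corrected energy, the 3-methoxyphenyl member has a barrier of 25.2 kcal/mol and the methoxycarbonyl member one of 27.1 kcal/mol; between the two lies a gap of 1.9 kcal/mol, the 3-methoxyphenyl member being the lower.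

The change from electronic energy to the zero-point-corrected energy moves the 3-methoxyphenyl member's barrier by -1.3 kcal/mol and the methoxycarbonyl member's by -1.4 kcal/mol; the gap between the two, counted as the methoxycarbonyl member's barrier less the 3-methoxyphenyl member's, changes from +2.0 kcal/mol to +1.9 kcal/mol, by 0.1 kcal/mol.

Over 263 counted pairs, made of 242 reactions of this class, a gap moves by 0.1 kcal/mol in the median where a barrier moves by 1.3 kcal/mol (sizes alone), and by 0.2 kcal/mol or less in eight pairs of ten; of the 160 pairs whose gap is called in electronic energy, the order in the zero-point-corrected energy is the same in 158, the reverse in none and too close to call in 2; this pair is one of those counted.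

When a further pair of the class is taken up, carry the gap over from electronic energy to the zero-point-corrected energy unchanged and allow 0.2 kcal/mol, which covers eight cases of ten; the barriers themselves move at least twice as far: 1.3 kcal/mol in the median against 0.1 kcal/mol; these numbers leave aside how near the harmonic treatment comes to the truth.

For this pair the gap's move is 0.1 kcal/mol: within the 0.2 kcal/mol that covers eight cases of ten; the 3-methoxyphenyl member has the lower barrier in electronic energy and in the zero-point-corrected energy alike: the order holds.

How often such an estimate holds was counted on some computed cases of the class; for further cases it may hold less often.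

Outside that comparison, on the same geometries, the more reliable ωB97M-V/def2-TZVP gives electronic barriers of 33.8 kcal/mol for the 3-methoxyphenyl member and 35.8 kcal/mol for the methoxycarbonyl member.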